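What can be read off the drawing before any number is asked for? The reactant is `CC(N=O)NC(N)=O`, with labels `C[CH:1](N[C:5](N)=[O:2])[N:9]=O`. C1 is a carbon that bears a methyl group, a hydrogen, the nitroso nitrogen N9 and a nitrogen of the urea unit. That nitrogen links C1 to C5, the carbonyl carbon, which also carries an amino group and the oxygen O2. The product is `CC1NC1(N)ON=O`, a ring of three atoms made of two carbons and the linking nitrogen, with the amino group and a nitrite group on one ring carbon.

Which bonds must change? C1-N9 breaks. C1-C5 forms. N9-O2 forms. C5-O2 drops to a single bond. At the transition state the reacting atoms make a ring of four atoms.

What would one say from the structures alone? The forecaster reasoned that the nitroso group should loosen from its carbon at the outset. It reasoned that the lone pair of the neighbouring urea nitrogen could steady a positive charge growing on that carbon. The carbonyl oxygen was expected to catch the departing fragment. Ring closure was expected only once the nitroso group had gone across, so the forecaster pictured two stages through a single transition state. The forecaster judged the product to be unfavourable, and it expected a transition state that would look like the product. For the barrier, the forecaster thought that the gas phase would give no help to charge separation, and it expected a demanding climb.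

Two conventions have to be fixed before any value can be weighed. On energies: unless something else is named, an energy here is an electronic energy at B3LYP-D3(BJ)/def2-SVP in the gas phase, and a barrier is counted from the minimum at the reactant end of the path. On the electronic measures: the charges are IAO charges and the bond orders are of Wiberg's kind, in the IAO basis.

Where do the atoms stand at the reactant end of the stretch, and what has the molecule already paid there? In the calculation, at 1% of the stretch of the path in which the bonds change the electronic energy at B3LYP-D3(BJ)/def2-SVP in the gas phase is 18.6 kcal/mol above the minimum at the reactant end of the path, with C1-C5 at 2.31 Å (bond order 0.01), N9-O2 at 2.57 Å (0.02), C1-N9 at 1.74 Å (0.79).

How high is the top? The computed path passes over a 68.9 kcal/mol barrier in electronic energy above the minimum at the reactant end of the path at B3LYP-D3(BJ)/def2-SVP in the gas phase. A second functional on the same geometries yields a 74.3 kcal/mol barrier in electronic energy above the minimum at the reactant end of the path at ωB97M-V/def2-TZVP//B3LYP-D3(BJ)/def2-SVP in the gas phase. As to the height, the blind forecast of 45.0 kcal/mol for the barrier in electronic energy above the minimum at the reactant end of the path at B3LYP-D3(BJ)/def2-SVP in the gas phase lies 23.9 kcal/mol under the calculated value.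

Where on the stretch does this top lie? The transition state comes at 67% of the stretch of the path in which the bonds change. On its position, the blind forecast that the transition state would be late holds: judged by how far the bond changes have come, the transition state is late.

What has to be known about the sequence? Each bond has a midpoint of its own to look at. For the bond to the nitroso nitrogen, C1-N9 reaches half of its change at 49% of the stretch of the path in which the bonds change. For the ring bond, C1-C5 reaches half of its change at 63% of that stretch, and for the bond to oxygen, N9-O2 reaches half of its change at 67% of that stretch. At the saddle point itself, C1-N9 is further along than N9-O2 at the transition state. The blind forecast that C1-N9 would change before C1-C5 along the path has the numbers leaning in its favour: they put C1-N9 ahead, though not by enough on every measure for a firm call. Regarding the shape of the path, the forecast that the path would run in two stages does not hold: along the path the bonds change in one stage.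

What remains is the product end, where the three-membered ring and the nitrite group are the things to inspect. There, at 99% of the stretch of the path in which the bonds change the electronic energy at B3LYP-D3(BJ)/def2-SVP in the gas phase is 58.6 kcal/mol above the minimum at the reactant end of the path, with C1-C5 at 1.50 Å (bond order 0.92), N9-O2 at 1.50 Å (0.91), C1-N9 at 2.77 Å (0.01).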